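Start with the bonds in `Cl[C:2]1=[CH:5]C[CH:3]=[CH:1]1.COC(=O)[C:6](SC)=[CH2:4]>>COC(=O)[C@:6]1(SC)[C@@H:3]2C[C@@H:5]([C:2](Cl)=[CH:1]2)[CH2:4]1`: C5-C4 and C3-C6 have to form. As drawn, from left to right, this step is a Diels-Alder reaction. Partner A is `Cl[C:2]1=[CH:5]C[CH:3]=[CH:1]1`, which bears C1, C2, C3 and C5, and partner B is `[CH2:4]=[C:6](SC)C(=O)OC`, which bears C4 and C6.

In partner A the carbons C5, C2, C1 and C3 make a run of double, single and double bonds inside a five-membered ring. A chlorine sits on C2, and a ring methylene links C5 to C3. On the drawing, C5-C2 drops to a single bond, C1-C3 drops to a single bond, and C2-C1 rises to a double bond. In partner B, C4-C6 drops to a single bond. C4 is a plain methylene end, while C6 carries the methoxycarbonyl group and a methylthio group. The product has a new six-membered ring, bridged by the old ring methylene, and the chlorine stays on C2.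

The two new bonds therefore end on quite different carbons: one has two hydrogens, the other has two substituents. That raises the questions a chemist at the drawing board wants answered. Do the two bonds grow at an even pace? Which one has come further at the top of the climb? Which way do electrons move between the partners? And how high is the climb?

At the saddle point the reacting atoms form a ring of six atoms, in the exo arrangement. The optimised structure has C5-C4 at 1.94 Å and C3-C6 at 2.84 Å at the transition state. For scale, take a C5-C4 distance of 1.56 Å at the product end of the path and a C3-C6 distance of 1.58 Å.

Distances alone give a rough view, so bond orders come next. The bond orders are of Wiberg's kind, in the IAO basis and the charges are IAO charges, at B3LYP-D3(BJ)/def2-SVP. The two new links carry a bond order of 0.52 for C5-C4 at the transition state and a bond order of 0.14 for C3-C6. Put on a common scale, C5-C4 has covered 53% of the way to its product bond order, and C3-C6 has covered 15% of the way to its product bond order. Along the path C3-C6 lags behind C5-C4. Inside partner A, the structure has a bond order of 1.32 for C2-C1 at the transition state and a bond order of 1.56 for C1-C3.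

What is moving at the top? The saddle point has a single imaginary frequency of 448i cm-1, and of the stretching of the two forming bonds in the imaginary mode, C5-C4 makes up 93%. Along the path the bonds change in one stage. This is an early transition state, and the two forming bonds have made 34% of their change in bond order on average at the transition state.

Now the electrons. The orbitals offer two routes, with a gap of 5.0 eV from the HOMO of partner A to the LUMO of partner B at B3LYP-D3(BJ)/def2-SVP and a gap of 5.2 eV from the HOMO of partner B to the LUMO of partner A at B3LYP-D3(BJ)/def2-SVP. In the structure itself, partner A has given up 0.10 e of charge at the transition state, and partner B has taken up 0.10 e of charge at the transition state.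

That leaves the energy. Energies are given in electronic energy with zero-point energy at ωB97M-V/def2-TZVP//B3LYP-D3(BJ)/def2-SVP in the gas phase and a barrier is counted from the separated molecules, unless something else is named. For the climb, the calculation gives a 15.8 kcal/mol barrier at ωB97M-V/def2-TZVP//B3LYP-D3(BJ)/def2-SVP in the gas phase, in electronic energy with zero-point energy, above the separated molecules. The step ends at a reaction energy of -25.5 kcal/mol at ωB97M-V/def2-TZVP//B3LYP-D3(BJ)/def2-SVP in the gas phase, in electronic energy with zero-point energy, between the separate, relaxed molecules of the two sides.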